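Which end of this alkyne bonds to the nitrone carbon, and how high is the barrier each way round?

Good question, and we can begin with the drawings, before any number. The nitrone is `COC(=O)C[N+:9](=[CH2:8])[O-:2]`. Its C8 is a methylene end, double-bonded to N9, and it carries no substituent of its own. O2 sits on N9 and bears the negative formal charge, while N9 bears the positive one. The ester group hangs from N9 through one carbon, and neither C8 nor O2 carries it. The alkyne is `N#CC[C:6]#[CH:7]`. C7 is the bare terminal carbon with its one hydrogen. C6 bears the cyanomethyl group, whose cyano group stands one carbon away from the triple bond.

Now set out the fork. All that differs between the two ways round is which alkyne carbon meets which end of the nitrone. On the substituted carbon at carbon path, drawn as `COC(=O)C[N+:9](=[CH2:8])[O-:2].N#CC[C:6]#[CH:7]>>COC(=O)C[N:9]1[CH2:8][C:6](CC#N)=[CH:7][O:2]1`, C8-C6 and O2-C7 form. On the substituted carbon at oxygen path, drawn as `COC(=O)C[N+:9](=[CH2:8])[O-:2].N#CC[C:6]#[CH:7]>>COC(=O)C[N:9]1[CH2:8][CH:7]=[C:6](CC#N)[O:2]1`, C8-C7 and O2-C6 form. Either way, two new bonds close a ring of five atoms, C8-N9 drops to a single bond, and the triple bond between C6 and C7 ends as a double bond.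

What might one reason from these drawings alone? The forecaster reasoned that C8 would act as the electrophilic end of the dipole and O2 as the nucleophilic end. It expected the highest-lying occupied density of the alkyne to gather at C7. That would pair C8 with C7 and O2 with C6. The forecaster reasoned that this pairing would also keep the substituted carbon beside the small O2 and away from the incoming C8. It reasoned that the pull of the cyano group would make C6 slightly more appealing as an electrophilic site, and it mistakenly took this to work mildly the other way, though a more electrophilic C6 would favour the same pairing with O2. The forecaster expected that the substituted carbon at oxygen path would have the lower barrier, and it judged how wide the margin would be.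

Unless the sentence names something else, read every energy as electronic energy at ωB97M-V/def2-TZVP on geometries from B3LYP-D3(BJ)/def2-SVP in the gas phase and every barrier as measured from the separated molecules. The blind forecast that the substituted carbon at oxygen path would have the lower barrier holds: the barrier in electronic energy above the separated molecules at ωB97M-V/def2-TZVP//B3LYP-D3(BJ)/def2-SVP in the gas phase on the substituted carbon at carbon path, 9.3 kcal/mol, is higher than that on the substituted carbon at oxygen path, 7.0 kcal/mol. On the width of that margin, the blind forecast of 2.0 kcal/mol for the gap by which the substituted carbon at oxygen path would lie below the other, both barriers taken in electronic energy above the separated molecules at ωB97M-V/def2-TZVP//B3LYP-D3(BJ)/def2-SVP in the gas phase, came out 0.3 kcal/mol too small, which counts as a hit. Set on one line, the barrier in electronic energy above the separated molecules at ωB97M-V/def2-TZVP//B3LYP-D3(BJ)/def2-SVP in the gas phase of the substituted carbon at oxygen path lies 2.3 kcal/mol below that of the substituted carbon at carbon path, and the substituted carbon at oxygen path is favoured over the substituted carbon at carbon path, of the paths computed.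

With the barriers in hand, we can walk each path to its saddle point and look at what the atoms are doing there. Charges are IAO charges and bond orders are Wiberg bond orders in the IAO basis, at B3LYP-D3(BJ)/def2-SVP. As for where the saddle points lie along the way, the transition state is early in both paths.

Now take the two new bonds on each side of the fork. One saddle point shows 2.24 Å for C8-C6 and 2.12 Å for O2-C7 at the transition state of the substituted carbon at carbon path, and C8-C6 and O2-C7 are about equally far along at the transition state of the substituted carbon at carbon path. What about the other side? There the saddle point shows 2.21 Å for C8-C7 and 2.13 Å for O2-C6 at the transition state of the substituted carbon at oxygen path.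

Next come the charges at these two saddle points, atom by atom. For the nitrone carbon, the charge on C8 at the transition state of the substituted carbon at carbon path, -0.20 e, and that at the transition state of the substituted carbon at oxygen path, -0.18 e, are about the same. For the nitrone oxygen, the charge on O2 at the transition state of the substituted carbon at carbon path, -0.41 e, is more positive than that at the transition state of the substituted carbon at oxygen path, -0.44 e. On the alkyne side, the two carbons hold -0.09 e on C6 at the transition state of the substituted carbon at carbon path and -0.15 e on C7. Across the fork they hold -0.25 e on C7 at the transition state of the substituted carbon at oxygen path and 0.02 e on C6.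

Two last readings remain, and the ring products come up in the first of them. For those products, the reaction energy in electronic energy between the separate, relaxed molecules of the two sides at ωB97M-V/def2-TZVP//B3LYP-D3(BJ)/def2-SVP in the gas phase on the substituted carbon at carbon path, -56.7 kcal/mol, and that on the substituted carbon at oxygen path, -57.6 kcal/mol, are about the same. Back at the barriers, the barrier in electronic energy above the separated molecules at B3LYP-D3(BJ)/def2-SVP in the gas phase on the substituted carbon at oxygen path, 1.3 kcal/mol, is lower than that on the substituted carbon at carbon path, 3.3 kcal/mol.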